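`CNC(=O)[C@@H:7]([CH:6]=[CH2:2])[O:4][C:3](C)=[CH2:1]`

Notes to self on the ring where everything happens: C1, C3, O4, C7, C6 and C2 are the six reacting atoms, and at the saddle point they form a six-membered ring in a chair shape, with the amide carbonyl s-cis to the forming C7-C6 double bond. The starting molecule is `CNC(=O)[C@@H:7]([CH:6]=[CH2:2])[O:4][C:3](C)=[CH2:1]`. Reading it off: O4 links the stereocentre C7 to C3, C3 carries a methyl group and a double bond to the methylene C1, and C7 carries the methylamide group and the vinyl unit made of C6 and C2. The product is `CNC(=O)/[CH:7]=[CH:6]\[CH2:2][CH2:1][C:3](C)=[O:4]`.

Bond bookkeeping from the drawings. C1-C2 forms, joining the two methylene ends. O4-C7 breaks. C3-O4 rises to a double bond, which gives the methyl ketone. C7-C6 rises to a double bond, now next to the amide carbonyl. C1-C3 drops to a single bond. C6-C2 drops to a single bond. One bond forms, one breaks, four change order, all in the same step.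

The saddle point and the minima on both sides were optimised at B3LYP-D3(BJ)/def2-SVP in the gas phase. The other two levels are single points on those geometries.

Questions to keep in mind when I come back to this. How high is the barrier for this step? By how much does the number differ when the level is changed and the geometries are kept? Does the energy of reaction differ from level to level as well?

Convention before any energy: what follows is electronic energy at B3LYP-D3(BJ)/def2-SVP in the gas phase wherever nothing else is named, with each barrier counted from the reactant at its lowest located minimum.

Shifts ahead of the absolute values, taking the levels one by one. To start with, going from B3LYP-D3(BJ)/def2-SVP to PBE0-D3(BJ)/def2-TZVP//B3LYP-D3(BJ)/def2-SVP, in electronic energy in the gas phase, raises the barrier, counted from the reactant at its lowest located minimum, by 3.2 kcal/mol. Then, going from B3LYP-D3(BJ)/def2-SVP to ωB97X-D/6-311+G(d,p)//B3LYP-D3(BJ)/def2-SVP, in electronic energy in the gas phase, raises the barrier, counted from the reactant at its lowest located minimum, by 5.5 kcal/mol.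

Now the barriers themselves, same order of levels: on the geometries optimised at B3LYP-D3(BJ)/def2-SVP, the saddle point's and those of the minima on both sides, the barrier in electronic energy above the reactant at its lowest located minimum in the gas phase comes to 26.9 kcal/mol at B3LYP-D3(BJ)/def2-SVP, 30.0 kcal/mol at PBE0-D3(BJ)/def2-TZVP and 32.3 kcal/mol at ωB97X-D/6-311+G(d,p).

Reaction energies get their own paragraph. The geometry's own level yields a reaction energy in electronic energy between the separate, relaxed molecules of the two sides at B3LYP-D3(BJ)/def2-SVP in the gas phase that comes to -22.5 kcal/mol. Next in line stands a reaction energy in electronic energy between the separate, relaxed molecules of the two sides at PBE0-D3(BJ)/def2-TZVP//B3LYP-D3(BJ)/def2-SVP in the gas phase that comes to -22.5 kcal/mol. The third entry is a reaction energy in electronic energy between the separate, relaxed molecules of the two sides at ωB97X-D/6-311+G(d,p)//B3LYP-D3(BJ)/def2-SVP in the gas phase that comes to -24.2 kcal/mol.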